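Student: How much does the barrier of this step, `C[C@H]1N[C@H:7]1[C:6]#[N:2]>>C[C@H]1N[C@H:7]1[N+:2]#[C-:6]`, depend on the kind of calculation, and what do I allow for on a next step of its kind?

Tutor: C7-N2 has to be made and C7-C6 has to be broken. The steps of one class all share one pattern of changing bonds between the same elements; in this step a carbon-nitrogen bond forms and a carbon-carbon bond breaks; the members are steps that start from one molecule, taken from two public data sets and computed anew. The sorting looks at the changing bonds and at which of them share an atom, at nothing beyond in the molecule; the members hold up to 10 non-hydrogen atoms.

Let us read the reactant from its drawing. It is an aziridine, a three-membered ring of two carbons and one nitrogen, and that nitrogen carries one hydrogen. One ring carbon carries a methyl group and one hydrogen. The other ring carbon is C7. Its four neighbours are the ring nitrogen, the ring carbon with the methyl group, one hydrogen and C6, the carbon of a cyano group. In that group C6 and N2 are joined by a triple bond, and N2 is the terminal atom. Both atoms carry a formal charge of zero in the reactant, and neither carries a hydrogen.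

The product is an isomer of the reactant, and what is new in it is an isocyano group on the ring. C7 now holds N2 where it held C6. N2 stands between C7 and C6 and bears a formal positive charge. C6 is the terminal atom, triply bonded to N2, and bears a formal negative charge.

Electronic energies in the gas phase, barriers from the minimum at the reactant end of the path; both levels on geometries from B3LYP-D3(BJ)/def2-SVP. At B3LYP-D3(BJ)/def2-SVP this step's barrier is 61.5 kcal/mol, at ωB97M-V/def2-TZVP 57.9 kcal/mol: a move by -3.6 kcal/mol. That move has a median of -1.9 kcal/mol in its class (297 steps computed alike) and runs from -5.2 kcal/mol to +5.7 kcal/mol in eight of ten: this step lies inside that span. A median move of -1.9 kcal/mol is less than the scatter around it: the allowance counts for more than the median; for a next step computed alike expect the barrier at ωB97M-V/def2-TZVP within 7.6 kcal/mol of its barrier at B3LYP-D3(BJ)/def2-SVP plus the class's median: in the class itself that held for eight of ten or more of the steps. Taken as it is, this step's barrier at B3LYP-D3(BJ)/def2-SVP misses the one at ωB97M-V/def2-TZVP by 3.6 kcal/mol; with the median added it reads 59.6 kcal/mol and misses by 1.7 kcal/mol: within the allowance. This step belongs to the 297 steps counted.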